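`N#CC[N:3]=[N+:4]=[N-:6].C/[CH:7]=[CH:9]\CO>>C[C@@H:7]1[N:6]=[N:4][N:3](CC#N)[C@@H:9]1CO`

`N#CC[N:3]=[N+:4]=[N-:6].C/[CH:7]=[CH:9]\C#N>>C[C@H:7]1[N:6]=[N:4][N:3](CC#N)[C@H:9]1C#N`

Each of the two reactions drawn here, read from left to right, is a 1,3-dipolar cycloaddition of an azide to an alkene.

Same in both: the azide partner, a chain of N3, N4 and N6 with a formal plus charge on N4 and a formal minus charge on N6, and with a cyanomethyl group on N3. Same as well: the alkene's double bond runs between C7 and C9, and C7 carries a methyl group. Two bonds form, N3-C9 and N6-C7, so each end of the azide chain attaches to one alkene carbon. C9-C7 drops to a single bond, and N3-N4 drops to a single bond. Every atom stays attached to its old neighbours, so nothing breaks apart in the drawing.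

The one change is the group on C9: a hydroxymethyl group in the hydroxymethyl member, attached through its carbon, and a cyano group in the cyano member, also attached through its carbon. It sits directly on a reacting atom, the one that gains the new bond to N3. Each product is a triazoline, a neutral ring of five atoms, N3, N4, N6, C7 and C9, drawn with a double bond between N4 and N6.

Which barrier is the lower is said only for gaps over 1.0 kcal/mol; each structure is optimised at B3LYP-D3(BJ)/def2-SVP, and the harmonic frequencies are computed on it at the same level; both members' barriers are counted from the separated molecules; the numbers compared are barriers at B3LYP-D3(BJ)/def2-SVP in the gas phase; the zero-point-corrected energy is the electronic energy plus the zero-point energy of the harmonic vibrations.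

The hydroxymethyl member's barrier stands at 10.0 kcal/mol and the cyano member's at 14.1 kcal/mol in electronic energy, a gap of 4.1 kcal/mol with the hydroxymethyl member as the lower.

In the zero-point-corrected energy one finds a barrier of 10.9 kcal/mol for the hydroxymethyl member and of 15.2 kcal/mol for the cyano member; the hydroxymethyl member's is the lower by 4.3 kcal/mol.

From electronic energy to the zero-point-corrected energy the hydroxymethyl member's barrier moves by +0.9 kcal/mol and the cyano member's by +1.1 kcal/mol; with its sign, as the cyano member's barrier less the hydroxymethyl member's, the gap reads +4.1 kcal/mol and then +4.3 kcal/mol: a move of 0.2 kcal/mol.

Over 837 counted pairs, made of 758 reactions of this class, by size, the median move is 1.2 kcal/mol for a barrier and 0.1 kcal/mol for a gap, and eight gaps of ten move by 0.2 kcal/mol or less; 487 of the pairs have a gap that is called in electronic energy: in the zero-point-corrected energy the order is kept in 466 of these, turned round in none and too close to call in 21; this pair is one of those counted.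

If a further pair of this class is in question, the gap in electronic energy stands for the gap in the zero-point-corrected energy, give or take 0.2 kcal/mol in eight cases of ten; a single barrier is another matter: its median move, 1.2 kcal/mol, is at least twice the gap's, 0.1 kcal/mol; none of these numbers says how accurate the harmonic treatment is.

This pair's gap moves by 0.2 kcal/mol, within the allowance of 0.2 kcal/mol; and the order stands: the lower barrier is the hydroxymethyl member's in electronic energy and in the zero-point-corrected energy.

How often such an estimate holds was counted on some computed cases of the class; for further cases it may hold less often.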